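In the reaction `CC(=O)c1ccc([C:5]#[C:1][CH2:2][O:3][S:7]C)cc1>>CC(=O)c1ccc([C:5]([S@@:7](C)=[O:3])=[C:1]=[CH2:2])cc1`, the alkyne carbon C5 carries an aryl ring with an acetyl group para to the alkyne, and the other alkyne carbon, C1, is bonded to the methylene carbon C2. C2 bears the oxygen O3, and O3 is singly bonded to the sulfur S7, which carries a methyl group. The reactant is a sulfenate ester of a propargylic alcohol whose alkyne end bears the aryl ring. The atoms C5, C1, C2, O3 and S7 lie in a row of bonded atoms, with C5 and S7 at its two ends. In this step the new bond C5-S7 forms and C2-O3 breaks, and at the transition state the reacting atoms form a ring of five atoms. C5-C1 drops to a double bond and C1-C2 rises to a double bond, which gives the product, an allene, its unit of C5, C1 and C2, with C5 now bearing S7 beside the aryl ring. O3-S7 rises to a double bond, making S7 a sulfoxide sulfur, and C2 ends as a methylene end free of oxygen. For this reaction's class there is a card (a summary in numbers, counted over reactions of one class), made from 35 reactions that we computed ourselves; as drawn, each is a [2,3]-sigmatropic rearrangement of a propargylic sulfenate to an allenyl sulfoxide; these reactions all start from a propargylic methanesulfenate with a group on the alkyne's end carbon or the carbon that bears oxygen, or a propargylic sulfenate with a group on the alkyne's end carbon and a CH2 group on sulfur. The setting: electronic energy, ωB97M-V/def2-TZVP//B3LYP-D3(BJ)/def2-SVP, the gas phase; a barrier is measured from the minimum at the reactant end of the path. From 15.6 kcal/mol to 23.9 kcal/mol run the middle eight tenths of the card's barriers; the median of all is 22.0 kcal/mol. As an estimate for a member left out, the median of the others has a mean absolute error of 1.9 kcal/mol; for 74% of the members it lies within two kcal/mol. For this reaction the estimate, the median of the other members, is 22.1 kcal/mol. For this reaction the calculation gives a barrier of 21.6 kcal/mol. That lies inside the span of the card's middle eight tenths. By 0.5 kcal/mol the estimate is too high: a miss smaller than the card's mean error, 1.9 kcal/mol. At the saddle point, for C5-S7 eight of ten of the card's reactions have 2.08 Å to 2.57 Å, the card estimates 2.31 Å, and the calculation gives 2.27 Å; for C2-O3 eight of ten of the card's reactions have 1.77 Å to 1.97 Å, the card estimates 1.93 Å, and the calculation gives 1.87 Å.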